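In `CC[C:7]([CH:1]=[CH2:9])=[CH2:4].c1cc(C[CH:8]=[O:2])co1>>CC[C:7]1=[CH:1][CH2:9][C@@H:8](Cc2ccoc2)[O:2][CH2:4]1`, an ethyl group sits on C7, the carbon bonded to the methylene end C4 and to C1, and C1 in turn carries the methylene end C9. In the second molecule, C8 is an aldehyde carbon double-bonded to O2, and a methylene group links C8 to a furan ring. Two bonds form, C9-C8 and C4-O2. C8-O2 drops to a single bond, C1-C7 rises to a double bond, and C9-C1 and C7-C4 drop to single bonds. A ring of six atoms closes, with the ethyl group on C7 and the furan-bearing methylene group on C8. The step drawn here, read from left to right, is a hetero-Diels-Alder reaction of a diene with a heterodienophile.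

How high is the barrier of this step, and what number does one saddle point take in each kind of energy and from each starting point? The setting, unless another is named: electronic energy, ωB97M-V/def2-TZVP//B3LYP-D3(BJ)/def2-SVP, the gas phase, with a barrier measured from the separated molecules. The calculation finds a 25.7 kcal/mol barrier above the separated molecules, in electronic energy at ωB97M-V/def2-TZVP//B3LYP-D3(BJ)/def2-SVP in the gas phase.

What becomes of that number once the vibrations enter? With zero-point energy the step has a 27.7 kcal/mol barrier above the separated molecules, in electronic energy with zero-point energy at ωB97M-V/def2-TZVP//B3LYP-D3(BJ)/def2-SVP in the gas phase.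

The enthalpy of activation is the enthalpy of the transition state minus that of the starting molecules, with the vibrational and thermal terms included. For this step the enthalpy column carries a 26.9 kcal/mol barrier above the separated molecules, in enthalpy at ωB97M-V/def2-TZVP//B3LYP-D3(BJ)/def2-SVP in the gas phase.

Where does free energy place the saddle point? Here the step has a 40.9 kcal/mol barrier above the separated molecules, in free energy (harmonic, 1 atm) at ωB97M-V/def2-TZVP//B3LYP-D3(BJ)/def2-SVP in the gas phase.

How do the low modes enter? Their treatment after Grimme brings a 41.9 kcal/mol barrier above the separated molecules, in free energy (low modes after Grimme, 1 atm) at ωB97M-V/def2-TZVP//B3LYP-D3(BJ)/def2-SVP in the gas phase.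

And the standard state? A change of standard state brings a 39.0 kcal/mol barrier above the separated molecules, in free energy (harmonic, 1 M) at ωB97M-V/def2-TZVP//B3LYP-D3(BJ)/def2-SVP in the gas phase. The same change, made on the Grimme treatment, brings a 40.0 kcal/mol barrier above the separated molecules, in free energy (low modes after Grimme, 1 M) at ωB97M-V/def2-TZVP//B3LYP-D3(BJ)/def2-SVP in the gas phase.

From where is the climb counted? Up to this point the zero has been the separated molecules, and the two partners also form a complex. How far apart do these two zeros lie? Counted from the complex of the two partners the barrier in electronic energy at B3LYP-D3(BJ)/def2-SVP in the gas phase is 4.1 kcal/mol higher than counted from the separated molecules. Keep basis-set superposition in mind: with a double-zeta basis, partners that sit close use each other's basis functions, so the complex and the saddle point both come out a few kcal/mol too low relative to the separated molecules.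

The complex is a minimum of its own, at the reactant end of the path. Taken as the zero, it gives a 28.3 kcal/mol barrier above the complex of the two partners, in electronic energy at ωB97M-V/def2-TZVP//B3LYP-D3(BJ)/def2-SVP in the gas phase. In free energy the same zero carries a 33.3 kcal/mol barrier above the complex of the two partners, in free energy (harmonic, 1 atm) at ωB97M-V/def2-TZVP//B3LYP-D3(BJ)/def2-SVP in the gas phase.

Where does the step lead? The step has a -24.0 kcal/mol reaction energy between the minima at the two ends of the path, in electronic energy at B3LYP-D3(BJ)/def2-SVP in the gas phase. The path closes with a -25.6 kcal/mol reaction energy between the minima at the two ends of the path, in electronic energy at ωB97M-V/def2-TZVP//B3LYP-D3(BJ)/def2-SVP in the gas phase.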